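`C/[N:5]=[N+:6](\C)[N-:4]C(=O)C(F)(F)F.FC[C:7]#[CH:9]>>C[N:5]1[N:6](C)[N:4](C(=O)C(F)(F)F)[C:7](CF)=[CH:9]1`

`C/[N:5]=[N+:6](\C)[N-:4]C1CC1.FC[C:7]#[CH:9]>>C[N:5]1[N:6](C)[N:4](C2CC2)[C:7](CF)=[CH:9]1`

One class holds both reactions shown: taken from left to right as drawn, either one is a 1,3-dipolar cycloaddition of an azimine to an alkyne.

The single change between the two structures is the group on N4: a trifluoroacetyl group in the trifluoroacetyl member, a cyclopropyl group in the cyclopropyl member. In the trifluoroacetyl member, N4 is bonded to the carbonyl carbon of that group, and this carbon carries a trifluoromethyl group. In the cyclopropyl member, N4 is bonded to one carbon of a three-membered carbon ring. The left-hand side of each member holds two molecules. One is the azimine, an open chain of three nitrogen atoms, N5, N6 and N4, with a methyl group on N5 and another on N6. N5 and N6 share a double bond, N6 bears a formal positive charge and N4 a formal negative charge. The other molecule is the alkyne, with a triple bond between C7 and C9; C7 carries a fluoromethyl group and C9 a hydrogen. The right-hand side of each member holds one molecule, a five-membered ring of N5, N6, N4, C7 and C9 with no formal charges. It has two bonds that the left-hand side has not, N5-C9 and N4-C7, and none is gone. N5-N6 drops to a single bond, and C9-C7 is a double bond on the right-hand side. The changed group sits directly on N4 on both sides, an atom whose bonds change: the charged end of the chain on the left-hand side, the ring atom joined to N6 and C7 on the right-hand side.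

Either member's reaction energy is a difference between the separate, relaxed molecules of the two sides: right-hand side less left-hand side; the same structures, those optimised in the gas phase, are used in both media; what is compared throughout is the electronic reaction energy at B3LYP-D3(BJ)/def2-SVP; reaction energies are ranked with their signs, the more negative being the lower, and not ranked at 1.0 kcal/mol or less apart. In the gas phase, -67.4 kcal/mol is computed as the reaction energy of the trifluoroacetyl member, -58.0 kcal/mol as that of the cyclopropyl member; the difference comes to 9.4 kcal/mol, and the lower value belongs to the trifluoroacetyl member. The reaction energies in a conductor-like polarizable continuum model of toluene are -61.8 kcal/mol (the trifluoroacetyl member) and -54.8 kcal/mol (the cyclopropyl member): the trifluoroacetyl member is lower in reaction energy by 7.0 kcal/mol. The cyclopropyl member's reaction energy less the trifluoroacetyl member's equals the energy of an exchange on paper, in which the cyclopropyl member's reaction runs forwards and the trifluoroacetyl member's backwards. The trifluoroacetyl member's reaction energy shifts by +5.6 kcal/mol between the gas phase and the conductor-like model of toluene; the cyclopropyl member's shifts by +3.2 kcal/mol; the difference between the two changes by 2.4 kcal/mol, from +9.4 kcal/mol to +7.0 kcal/mol. For 570 pairs from 377 reactions of the class, by size, reaction energies shift by 3.7 kcal/mol in the median and differences change by 0.8 kcal/mol; eight in ten differences change by no more than 1.7 kcal/mol; 447 pairs can be ranked in the gas phase, and in the conductor-like model of toluene the ranking is unchanged in 423, reversed in none and lost, as too close, in 24; that count includes this pair. Looking ahead to the next pair of this class, take the difference in the conductor-like model of toluene to be its value in the gas phase: within 1.7 kcal/mol of that value eight times out of ten; of the 447 ranked pairs the ranking survives in 423; one reaction energy alone shifts by 3.7 kcal/mol in the median, at least double the 0.8 kcal/mol of a difference; the 1.7 kcal/mol reflects how the differences scatter, not how accurate the continuum model is. This pair's own difference changes by 2.4 kcal/mol between the two settings, outside the rule's 1.7 kcal/mol; the trifluoroacetyl member stays the lower member, in the gas phase and in the conductor-like model of toluene.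

How often such an estimate holds was counted on some computed cases of the class; for further cases it may hold less often.

On the same geometries the more reliable ωB97M-V/def2-TZVP gives gas-phase reaction energies of -63.7 kcal/mol for the trifluoroacetyl member and -58.0 kcal/mol for the cyclopropyl member.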